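The forecaster had the drawn structures and the list of bonds that change, and it had no number from any calculation. The reaction as drawn is `c1ccc(cc1)Sc1ccc(cc1)N(C(C[N:5]1CCCCC1)=O)C.[Cl:7][CH2:6]C(NC)=O>>c1cccc(Sc2ccc(cc2)N(C(=O)C[N+:5]2(CCCCC2)[CH2:6]C(NC)=O)C)c1.[Cl-:7]`.

As drawn, the step is a displacement of halide from an alkyl halide by a tertiary amine. N5 is the ring nitrogen of the substrate, and C6 is the methylene carbon of the chloroacetamide, bearing Cl7. The bond N5-C6 forms and C6-Cl7 breaks. On the right N5 carries a positive formal charge and Cl7 is a chloride anion.

What would set the height of the barrier? The forecaster reasoned that two neutral molecules would become a cation and an anion, with nothing but the molecules themselves to stabilise the growing separation of charge. It expected this separation to cost energy. It also expected the carbonyl next to C6 to lower the barrier. The forecaster thought the amide hydrogen might help Cl7 as negative charge gathered there. The forecaster argued that the substitution on N5 and the nearby amide carbonyl would weaken its attack. It also reasoned that contacts between the two reactants would be partly lost at the saddle point.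

What would the two changing bonds look like at the transition state? The forecaster expected C6-Cl7 to be stretched well beyond its normal length. It expected N5-C6 to be clearly longer than in the product and substantially formed.

What is the barrier? A neural network potential named OrbMol v2 supplied both energies and geometries. Barriers count from the complex of the two partners, in gas-phase electronic energy, where nothing else is named. For this step the calculation shows a 26.1 kcal/mol barrier, and the blind forecast of 21.0 kcal/mol for the barrier proved 5.1 kcal/mol too low. The path began from one initial conformer.

Where has the charge gone at the transition state? Charges and Wiberg bond orders are from GFN2-xTB. The substrate has given up charge at the saddle point, and the chloroacetamide has taken up charge at the saddle point.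

How far have the two bonds changed there? The computed saddle point shows N5-C6 with a bond order of 0.34 at the saddle point and C6-Cl7 with a bond order of 0.52.

And the distances themselves? For the forming bond, the scale comes from an N5-C6 distance of 1.50 Å at the path's end. Beside it stands an N5-C6 distance of 2.08 Å at the transition state, and the guess of 2.00 Å for N5-C6 lay 0.08 Å too short.

The breaking bond remains. The reactant side of the computation shows a C6-Cl7 separation of 1.79 Å at the reactant end. The saddle point has C6-Cl7 at 2.29 Å at the saddle point, and the guess of 2.35 Å for C6-Cl7 came out 0.06 Å too long. The potential aims to copy ωB97M-V with def2-TZVPD.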